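`C[CH:9]=[N+:6]=[N-:8].C[C:1](Oc1ccccc1)=[CH2:4]`

Notes to self, starting from the drawing. C9 carries a methyl group and one hydrogen and is bonded to N6, and N8 is the terminal nitrogen of the diazo unit. C1 carries a methyl group and a phenoxy group, and C4 is a bare methylene end. The step as drawn: `C[CH:9]=[N+:6]=[N-:8].C[C:1](Oc1ccccc1)=[CH2:4]>>C[C@H:9]1[N:6]=[N:8][CH2:4][C@@:1]1(C)Oc1ccccc1`. Two bonds must form, C9-C1 and N8-C4, while C9-N6 and C1-C4 each drop to a single bond. The product ring holds five atoms, C9, N6, N8, C4 and C1, with a double bond between N6 and N8.

The step drawn here, read from left to right, is a 1,3-dipolar cycloaddition of a diazo compound to an alkene.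

The forecaster reasoned that C9 would be the nucleophilic end of the dipole and N8 the electrophilic end. The forecaster thought that the oxygen lone pair would push electron density onto C4 and leave C1 electron-poor. That pairing should suit the two partners. Against that, the forecaster argued that the quaternary centre forming at C1 should cost energy. It reasoned that the methyl group on C9 would add to that cost. The phenoxy group would also have to twist out of conjugation. The forecaster expected a barrier moderately above that of the simplest parent case. For the reaction energy, the forecaster reasoned that trading pi bonds for new sigma bonds should release a great deal of energy. The forecaster thought that lost conjugation and ring tension would trim that somewhat. The forecaster expected a clearly exothermic but not extreme reaction energy.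

The setting, unless another is named: electronic energy, ωB97M-V/def2-TZVP//B3LYP-D3(BJ)/def2-SVP, the gas phase, with a barrier measured from the separated molecules.

For the barrier itself, the calculation gives an 18.6 kcal/mol barrier at ωB97M-V/def2-TZVP//B3LYP-D3(BJ)/def2-SVP in the gas phase, in electronic energy, above the separated molecules. The blind forecast of 17.0 kcal/mol for the barrier in electronic energy above the separated molecules at ωB97M-V/def2-TZVP//B3LYP-D3(BJ)/def2-SVP in the gas phase proved 1.6 kcal/mol too low, which counts as a hit.

Now the kinds of energy, one at a time. Next on the ladder stands a 20.0 kcal/mol barrier at ωB97M-V/def2-TZVP//B3LYP-D3(BJ)/def2-SVP in the gas phase, in electronic energy with zero-point energy, above the separated molecules. The enthalpy of activation is the difference in enthalpy between the saddle point and the separated molecules: electronic energy plus zero-point energy, thermal motion and the pressure-volume term. Here the step has a 19.1 kcal/mol barrier at ωB97M-V/def2-TZVP//B3LYP-D3(BJ)/def2-SVP in the gas phase, in enthalpy, above the separated molecules. Free energy comes to a 33.8 kcal/mol barrier at ωB97M-V/def2-TZVP//B3LYP-D3(BJ)/def2-SVP in the gas phase, in free energy (harmonic, 1 atm), above the separated molecules. The low-mode treatment gives a 33.9 kcal/mol barrier at ωB97M-V/def2-TZVP//B3LYP-D3(BJ)/def2-SVP in the gas phase, in free energy (low modes after Grimme, 1 atm), above the separated molecules. The change of standard state leads to a 31.9 kcal/mol barrier at ωB97M-V/def2-TZVP//B3LYP-D3(BJ)/def2-SVP in the gas phase, in free energy (harmonic, 1 M), above the separated molecules. With both changes in place, the step has a 32.0 kcal/mol barrier at ωB97M-V/def2-TZVP//B3LYP-D3(BJ)/def2-SVP in the gas phase, in free energy (low modes after Grimme, 1 M), above the separated molecules.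

Now the same geometries at other levels. Level after level on the same structures (the saddle point and the minima on both sides, from B3LYP-D3(BJ)/def2-SVP), the barrier in electronic energy above the separated molecules in the gas phase reads 14.3 kcal/mol at B3LYP-D3(BJ)/def2-SVP, 17.8 kcal/mol at B3LYP-D3(BJ)/def2-TZVP, 17.4 kcal/mol at M06-2X/6-311+G(d,p), 15.4 kcal/mol at M06-2X/6-31G(d) and 18.6 kcal/mol at ωB97M-V/def2-TZVP. The shifts against the geometry's own level come one by one. Set against B3LYP-D3(BJ)/def2-SVP, B3LYP-D3(BJ)/def2-TZVP//B3LYP-D3(BJ)/def2-SVP raises the barrier, counted from the separated molecules, by 3.5 kcal/mol; both barriers are in electronic energy in the gas phase. Next, set against B3LYP-D3(BJ)/def2-SVP, M06-2X/6-311+G(d,p)//B3LYP-D3(BJ)/def2-SVP raises the barrier, counted from the separated molecules, by 3.1 kcal/mol; both barriers are in electronic energy in the gas phase. Lastly, set against B3LYP-D3(BJ)/def2-SVP, M06-2X/6-31G(d)//B3LYP-D3(BJ)/def2-SVP raises the barrier, counted from the separated molecules, by 1.1 kcal/mol; both barriers are in electronic energy in the gas phase.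

Now where the step leads. The path ends at a -33.5 kcal/mol reaction energy at ωB97M-V/def2-TZVP//B3LYP-D3(BJ)/def2-SVP in the gas phase, in electronic energy, between the minima at the two ends of the path. Its counterpart is a -25.7 kcal/mol reaction energy at B3LYP-D3(BJ)/def2-SVP in the gas phase, in electronic energy, between the minima at the two ends of the path. Separate molecules give a -35.6 kcal/mol reaction energy at ωB97M-V/def2-TZVP//B3LYP-D3(BJ)/def2-SVP in the gas phase, in electronic energy, between the separate, relaxed molecules of the two sides. The blind forecast of -31.0 kcal/mol for the reaction energy in electronic energy between the separate, relaxed molecules of the two sides at ωB97M-V/def2-TZVP//B3LYP-D3(BJ)/def2-SVP in the gas phase proved 4.6 kcal/mol too high.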